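Start by looking at what sits on the reacting atoms in `Fc1cccc([C:8]#[N+:3][O-:6])c1.CO[C:4]#[C:1]C>>CO[c:4]1[c:8](-c2cccc(F)c2)[n:3][o:6][c:1]1C`. You see C8 carrying a fluorophenyl ring and triple-bonded to N3, which bears a formal positive charge. N3 in turn holds O6, with its formal negative charge. On the other partner, C4 carries a methoxy group and C1 a methyl group, with the triple bond between them. Two bonds form, C8-C4 and O6-C1, and the product has a five-membered ring made of C4, C8, N3, O6 and C1.

As drawn, from left to right, this step is a 1,3-dipolar cycloaddition of a nitrile oxide to an alkyne.

What would you expect from these groups? The forecaster reasoned that lone-pair donation from the methoxy oxygen would put electron density on C1 and leave C4 electron-poor. It reasoned that C8 would be the electrophilic end of the nitrile oxide and O6 the nucleophilic end. The forecaster concluded that joining C8 to C4 and O6 to C1 would be a poor frontier-orbital match. It still expected this orientation to be accessible. The forecaster reasoned that trading the triple bond and the dipole for two new sigma bonds and an aromatic ring would be very strongly downhill. It thought the position of the methoxy group would trim that release slightly.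

So how high is the barrier? Unless something else is named, an energy here is an electronic energy at ωB97M-V/def2-TZVP on geometries from B3LYP-D3(BJ)/def2-SVP in the gas phase and a barrier is counted from the separated molecules. The calculation gives a 15.9 kcal/mol barrier above the separated molecules, in electronic energy at ωB97M-V/def2-TZVP//B3LYP-D3(BJ)/def2-SVP in the gas phase. The blind forecast of 15.0 kcal/mol for the barrier in electronic energy above the separated molecules at ωB97M-V/def2-TZVP//B3LYP-D3(BJ)/def2-SVP in the gas phase came out 0.9 kcal/mol too low, which counts as a hit.

Now walk away from the bare electronic energy, one kind at a time. Your next stop is a 16.5 kcal/mol barrier above the separated molecules, in electronic energy with zero-point energy at ωB97M-V/def2-TZVP//B3LYP-D3(BJ)/def2-SVP in the gas phase. After that comes a 16.1 kcal/mol barrier above the separated molecules, in enthalpy at ωB97M-V/def2-TZVP//B3LYP-D3(BJ)/def2-SVP in the gas phase. The next kind of energy brings a 29.7 kcal/mol barrier above the separated molecules, in free energy (harmonic, 1 atm) at ωB97M-V/def2-TZVP//B3LYP-D3(BJ)/def2-SVP in the gas phase. Treat the low modes differently and you arrive at a 30.2 kcal/mol barrier above the separated molecules, in free energy (low modes after Grimme, 1 atm) at ωB97M-V/def2-TZVP//B3LYP-D3(BJ)/def2-SVP in the gas phase.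

What does the standard state do? For dissolved molecules, the standard state of a free energy fixes the concentration of each species at unit molarity. Switch to that convention and you find a 27.8 kcal/mol barrier above the separated molecules, in free energy (harmonic, 1 M) at ωB97M-V/def2-TZVP//B3LYP-D3(BJ)/def2-SVP in the gas phase. With the low modes treated the other way, you have a 28.3 kcal/mol barrier above the separated molecules, in free energy (low modes after Grimme, 1 M) at ωB97M-V/def2-TZVP//B3LYP-D3(BJ)/def2-SVP in the gas phase.

Keep the structures as they are and change the method instead: what do you see? One set of structures, the saddle point and the minima on both sides as optimised at B3LYP-D3(BJ)/def2-SVP, gives a barrier in electronic energy above the separated molecules in the gas phase of 11.3 kcal/mol at B3LYP-D3(BJ)/def2-SVP, 14.4 kcal/mol at B3LYP-D3(BJ)/def2-TZVP, 12.2 kcal/mol at PBE0-D3(BJ)/def2-SVP, 14.7 kcal/mol at PBE0-D3(BJ)/def2-TZVP and 15.9 kcal/mol at ωB97M-V/def2-TZVP. Now take the levels one at a time. Set against B3LYP-D3(BJ)/def2-SVP, B3LYP-D3(BJ)/def2-TZVP//B3LYP-D3(BJ)/def2-SVP raises the barrier, counted from the separated molecules, by 3.1 kcal/mol; both barriers are in electronic energy in the gas phase. Set against B3LYP-D3(BJ)/def2-SVP, PBE0-D3(BJ)/def2-SVP//B3LYP-D3(BJ)/def2-SVP moves the barrier, counted from the separated molecules, by 0.9 kcal/mol: the two values count as about the same; both barriers are in electronic energy in the gas phase. Set against B3LYP-D3(BJ)/def2-SVP, PBE0-D3(BJ)/def2-TZVP//B3LYP-D3(BJ)/def2-SVP raises the barrier, counted from the separated molecules, by 3.4 kcal/mol; both barriers are in electronic energy in the gas phase.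

Where does the step lead? The path ends with a -75.6 kcal/mol reaction energy between the minima at the two ends of the path, in electronic energy at B3LYP-D3(BJ)/def2-SVP in the gas phase. The same minima show a -81.7 kcal/mol reaction energy between the minima at the two ends of the path, in electronic energy at ωB97M-V/def2-TZVP//B3LYP-D3(BJ)/def2-SVP in the gas phase. The separate molecules have a -89.6 kcal/mol reaction energy between the separate, relaxed molecules of the two sides, in electronic energy at ωB97M-V/def2-TZVP//B3LYP-D3(BJ)/def2-SVP in the gas phase. The blind forecast of -76.0 kcal/mol for the reaction energy in electronic energy between the separate, relaxed molecules of the two sides at ωB97M-V/def2-TZVP//B3LYP-D3(BJ)/def2-SVP in the gas phase came out 13.6 kcal/mol too high.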